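At what point between reactant and product does the saddle point of this step lie, and what does it cost to reach it?

The step as drawn is `COc1ccc([N+:6]([CH-:3][CH:4]=[CH2:9])=[CH2:1])cc1>>COc1ccc([N:6]2[CH:3]=[CH:4][CH2:9][CH2:1]2)cc1`. As drawn, from left to right, this step is a 1,5-electrocyclisation of a C-vinyl azomethine ylide.

Begin with the atoms. N6 bears the para-methoxyphenyl group, a double bond to the methylene end C1 and a single bond to C3. N6 carries the formal positive charge and C3 the formal negative one. C3 is joined to C4, and C4 is double-bonded to the methylene end C9. The chain C1, N6, C3, C4, C9 thus ends in two methylene groups, and the one substituent on the chain stands on N6.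

The product holds a five-membered ring of one nitrogen and four carbons, with no formal charge left. To get there, C1-C9 forms and no bond breaks. N6-C1 drops to a single bond, C4-C9 drops to a single bond, and C3-C4 rises to a double bond. Four questions are open. How long is the new bond at the saddle point? How far has each of these bonds moved there? Does the charge on the two chain ends shift as they meet? Do the changes come in one stage or in several?

By bond order is meant the Wiberg bond order in the IAO basis, by charge the IAO charge, at B3LYP-D3(BJ)/def2-SVP. The optimised saddle point has C1-C9 measuring 2.47 Å at the transition state, and the finished ring has C1-C9 measuring 1.55 Å at the product end of the path. C1-C9 has made 32% of its change in bond order at the transition state, with a bond order of 0.44 for C1-C9. Around the chain, the same structure shows a bond order of 1.26 for N6-C1, a bond order of 1.45 for C4-C9 and a bond order of 1.50 for C3-C4.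

Now the two chain ends. The calculation places -0.33 e on C1 at the reactant end of the path and then -0.28 e on C1 at the transition state. At the other end it places -0.36 e on C9 at the reactant end of the path and then -0.34 e on C9 at the transition state.

That leaves the position of the saddle point on the path. Along the path the bonds change in one stage, and the saddle point is early.

The second half of the question concerns energy. What follows is electronic energy at ωB97M-V/def2-TZVP on geometries from B3LYP-D3(BJ)/def2-SVP in the gas phase wherever nothing else is named, with each barrier counted from the reactant at its lowest located minimum. On the geometries optimised at B3LYP-D3(BJ)/def2-SVP, the saddle point's and those of the minima on both sides, the barrier in electronic energy above the reactant at its lowest located minimum in the gas phase comes to 9.4 kcal/mol at B3LYP-D3(BJ)/def2-SVP, 9.9 kcal/mol at B3LYP-D3(BJ)/def2-TZVP, 8.3 kcal/mol at M06-2X/6-31G(d), 9.1 kcal/mol at ωB97X-D/def2-TZVP and 7.7 kcal/mol at ωB97M-V/def2-TZVP. What does a surrounding medium do to that climb? Going from the gas phase to the SMD (solvation model based on density) continuum model of acetonitrile at B3LYP-D3(BJ)/def2-SVP, in electronic energy, moves the barrier, counted from the reactant at its lowest located minimum, by 0.8 kcal/mol, which counts as about the same. Where does the step end? It closes with a -46.4 kcal/mol reaction energy in electronic energy between the separate, relaxed molecules of the two sides at ωB97M-V/def2-TZVP//B3LYP-D3(BJ)/def2-SVP in the gas phase.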